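As drawn, the step is `c1c[cH:5][n:2]cn1>>c1c[c-:5][nH+:2]cn1`. The steps classed with this one are steps that start from one molecule, taken from two public data sets and computed anew; they share one pattern of bonds with it: a hydrogen-nitrogen bond forms and a carbon-hydrogen bond breaks. The class takes in which changing bonds share an atom and leaves out all else in a structure; in size the members go up to 9 non-hydrogen atoms. The reactant is pyrimidine, a six-membered ring of four carbons and two nitrogens, with one carbon between the two nitrogens. It carries no substituent: each ring carbon bears one hydrogen, neither nitrogen bears any, and the molecule has no formal charges. The reacting carbon, C5, is one of these ring carbons; it bears H5 and is bonded directly to the reacting nitrogen, N2. The other neighbour of C5 is a ring carbon with its hydrogen. The other neighbour of N2 is the carbon between the two nitrogens, also with its hydrogen, and the second nitrogen stands at the ring position opposite C5. Two bonds change: C5-H5 breaks and N2-H5 forms. In the product N2 bears the former H5 and a formal positive charge, and C5, now with only its two ring neighbours, bears a formal negative charge. On geometries from B3LYP-D3(BJ)/def2-SVP throughout: electronic energies in the gas phase, with barriers from the minimum at the reactant end of the path. The barrier of this step: 88.2 kcal/mol at M06-2X/def2-TZVP; 87.9 kcal/mol at ωB97M-V/def2-TZVP; the move, -0.3 kcal/mol. Of its class 223 steps are computed alike: for them that move has a median of -1.2 kcal/mol, and eight of ten lie between -2.5 kcal/mol and 0.0 kcal/mol: this step lies inside that span. The class's median move, -1.2 kcal/mol, is smaller than the allowance, so it is the allowance that counts; the barrier at ωB97M-V/def2-TZVP of a next step computed alike is estimated by its barrier at M06-2X/def2-TZVP with the class's median added, give or take 1.3 kcal/mol: in the class itself that held for eight of ten or more of the steps. With nothing added this step's barriers at M06-2X/def2-TZVP and at ωB97M-V/def2-TZVP lie 0.3 kcal/mol apart; with the median added the sum reads 87.0 kcal/mol and misses by 0.9 kcal/mol: within the allowance; on this step the median added makes the miss larger, not smaller. This step is one of the 223 steps counted.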